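As drawn, `C/[CH:9]=[S+:3]/[O-:4].CC(C)C(=O)[CH:7]=[CH2:5]>>CC(C)C(=O)[C@H:7]1[C@@H:9](C)[S:3][O:4][CH2:5]1` puts a methyl group and a hydrogen on C9, the carbon of the sulfine, and a hydrogen and a ketone carbonyl group on C7, the inner carbon of the alkene. The carbonyl carbon also bears an isopropyl group, and C5 is the methylene end of the alkene.

The step drawn here, read from left to right, is a 1,3-dipolar cycloaddition of a sulfine (a thiocarbonyl oxide) to an alkene. This sulfine has two forms, and this step starts from the one with the larger group on carbon across from the oxygen; its barrier and reaction energy count from that form alone.

Where do the charges of the sulfine lie? C9 is doubly bonded to S3, which bears a formal positive charge, and S3 is bonded to O4, which bears a formal negative charge.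

Which bonds change? Two bonds form: C9-C7 and O4-C5. C9-S3 drops to a single bond, and C7-C5 drops to a single bond.

What comes out? The product is a ring of C7, C9, S3, O4 and C5 with no formal charges, and C7 and C9 are stereocentres in it.

What shape does the transition state take? There the reacting atoms form a ring of five atoms, and the shape is endo, with the ketone carbonyl group s-trans to the reacting C7-C5 double bond.

As its zero a barrier has the separated molecules; every structure stays as optimised in the gas phase; a solvent model changes the energy alone; barriers are told in electronic energy, at B3LYP-D3(BJ)/def2-SVP. For this step the calculation gives a barrier of 2.9 kcal/mol in the gas phase and of 4.3 kcal/mol in a conductor-like polarizable continuum model of toluene, and the shift is +1.4 kcal/mol. Looking at all 492 counted steps of this class, the median of the shifts is +1.3 kcal/mol, and +0.7 kcal/mol to +1.9 kcal/mol is the span of eight in ten; this step is one of the counted; it lies within that span. For a further step that belongs to this class, to get the barrier in the conductor-like model of toluene, add 1.3 kcal/mol to the one in the gas phase, the margin being 0.6 kcal/mol, the span's greatest distance from the median; the margin tells how well the one medium's barrier can stand in for the other's, nothing on the continuum model's accuracy. This step's barrier by the rule is 2.9 kcal/mol plus 1.3 kcal/mol, which is 4.2 kcal/mol, while the conductor-like model of toluene gives 4.3 kcal/mol; the gap, 0.1 kcal/mol, lies inside the margin; with nothing added the gap would be 1.4 kcal/mol. Oxidised sulfur needs a larger basis than def2-SVP. This step's gas-phase barrier is better taken from ωB97M-V/def2-TZVP, which on the same geometries gives 14.9 kcal/mol.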